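`C[C:12]12C[CH:3]([O:4][CH2:9]1)[CH2:2]2>>C[C:12]1=[CH:2][CH2:3]C1.[O:4]=[CH2:9]` is the first reaction, and `[H]/N=[C:10](/[N:5]=[C:8]=[O:11])[CH2:15]O>>[O+:11]#[C-:8].N=[C:10]=[N:5][CH2:15]O` is the second reaction.

Each arrow starts at one neutral molecule and ends at two. The labels mark the atoms whose bonds change, and no label of one drawing turns up in the other.

The first reaction starts from a bicyclic ether. Its two bridgehead carbons are C12, which bears a methyl group, and C3, which bears one hydrogen. Three bridges run between them. Two of these are single methylene carbons, one unlabelled and the other C2. The third has two atoms, O4 and C9: the ether oxygen O4 sits on C3, and the methylene carbon C9 sits on C12. The two bridgeheads and the two one-carbon bridges make a four-membered carbon ring, and the oxygen bridge makes a five-membered ring with either of the one-carbon bridges. H2 is one of the two hydrogens on C2.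

Three bonds break in this step and one forms. C12-C9 breaks and C3-O4 breaks, which takes the two-atom bridge out of the bicycle as one unit. O4-C9 rises to a double bond, and those two atoms leave as formaldehyde. On the ring that remains, C2-H2 breaks and C3-H2 forms, so H2 passes from C2 to its neighbour C3. C12-C2 rises to a double bond. The reacting atoms form a ring of six atoms at the transition state: H2, C2, C12, C9, O4 and C3, in that sequence around the ring.

The end of the arrow holds two things that were absent at its start: a free carbonyl group and a carbon-carbon double bond inside the four-membered ring. That ring stays whole, now as methylcyclobutene, with the methyl group still on C12 and a methylene group at C3. The ether oxygen has gone from the ring system, and the bicycle is gone with it. C9 keeps both its hydrogens, and the methyl group takes no part in the bond changes.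

All barriers here stand at ωB97M-V/def2-TZVP on geometries from B3LYP-D3(BJ)/def2-SVP in the gas phase; each barrier is counted from the minimum at the reactant end of the path. A frequency calculation at B3LYP-D3(BJ)/def2-SVP gives the zero-point and thermal terms; the temperature is 298.15 K. For the first reaction, in kcal/mol: 90.9 in electronic energy, 85.1 with zero-point energy, 85.8 as an enthalpy, 84.3 as a free energy (harmonic, 1 atm), 84.3 as a free energy (low modes after Grimme, 1 M).

The second reaction starts from an open chain with no ring at all. C10 stands at its centre and carries three neighbours: an imine nitrogen with one hydrogen, joined to C10 by a double bond; the hydroxymethyl carbon C15; and N5. N5 belongs to an isocyanate group, in which it holds a double bond to C8, and C8 holds a double bond to O11. The chain runs from the imine nitrogen through C10 and N5 to the terminal oxygen O11, with the hydroxymethyl group as a branch on C10.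

Two bonds break here and one forms. N5-C8 breaks, and C8 and O11 leave as carbon monoxide. C8-O11 rises to a triple bond, drawn with a formal minus charge on C8 and a formal plus charge on O11. C15-C10 breaks and C15-N5 forms, so the hydroxymethyl group passes from C10 to its neighbour N5. C10-N5 rises to a double bond.

What stands at the end of the arrow is a carbodiimide: C10 now holds two double bonds, one to the imine nitrogen, which keeps its hydrogen, and one to N5, which carries the hydroxymethyl group. The hydroxyl group comes through unchanged, and C15 keeps its two hydrogens.

From electronic energy to free energy, the second reaction's barrier in kcal/mol reads 90.3 (electronic energy), 85.7 (zero-point energy added), 86.6 (enthalpy), 84.3 (free energy, harmonic, 1 atm), 84.8 (free energy, low modes after Grimme, 1 M).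

Each drawing has one molecule on its left and two on its right.

A move of the standard state from 1 atm to 1 M changes neither free-energy barrier: one species goes in and one saddle point comes out in each reaction. Apart from the standard state, the last step moves the first reaction's barrier by 0.0 and the second's by +0.5 kcal/mol: the low modes' treatment after Grimme.

Seen next to each other, the two drawings have a common outline. Each reactant has seven heavy atoms, and in each a small molecule with a multiple bond to oxygen departs. In each, one new bond forms and two bonds gain in order, one in the small molecule and one in the molecule that remains. Neither drawing shows a charged species on its left, and the one pair of formal charges on the right sits inside carbon monoxide.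

The outlines part in what the atoms are and how they are tied. The first reactant is a bicycle of carbon with one ether oxygen, and the second is a chain with two nitrogens, two oxygens and three carbons. The first reaction breaks three bonds, the second two. What moves to a neighbouring atom in the first reaction is a single hydrogen; in the second it is a hydroxymethyl group, a carbon with its own substituents. The first drawing ends with a ring and a carbonyl compound, the second with a chain and a diatomic molecule.

Read side by side, one or more of the bonds that form or break in the first reaction end at a hydrogen atom, in the second reaction none does; both start from one molecule and end as more than one; the two are paired because their electronic barriers lie within 5.0 kcal/mol, their heavy atoms within three, they share no molecule and are not of one class.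

In electronic energy and in free energy (low modes after Grimme, 1 M) alike the two barriers lie within 1.0 kcal/mol of each other. Step by step, the first reaction's barrier less the second's changes by -1.2 with zero-point energy, by -0.2 on the way to enthalpy, by +0.8 on the way to free energy and by -0.5 kcal/mol in the last step: together -1.1 kcal/mol, from +0.6 kcal/mol in electronic energy to -0.5 kcal/mol in free energy (low modes after Grimme, 1 M); a plus raises the first reaction's barrier against the second's. The largest of the four parts is that of zero-point energy; in 81 of every 100 pairs of this kind (a hydrogen at the changing bonds in one reaction alone; both from one molecule to more than one) drawn as this one is, computed alike, in which one step leads at all, the same step leads; what zero-point energy gives, the step to free energy takes back in part. Adding zero-point energy moves the first reaction's barrier by -5.8 and the second reaction's by -4.6 kcal/mol: the first reaction's step is the lower by 1.2 kcal/mol.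

C2-H2 sits on the methylene carbon C2, which stands between C12 and C3 in the four-membered ring of the bicyclic ether. Above 2,500 cm-1 the first reaction has ten modes in the reactant and nine at the saddle point, the second four and four; in both the first count equals the number of bonds to hydrogen atoms; in the first reaction one bond to hydrogen breaks, C2-H2, and one such mode is missing at the saddle point; in the second reaction none breaks and none is missing. Split into the stretches of bonds to hydrogen and everything else, the first reaction's zero-point step has -4.6 from the modes above 2,500 cm-1 and -1.2 kcal/mol from all other modes together, the second's +0.4 and -5.0 kcal/mol: the part of the modes above 2,500 cm-1 is the lower in the first reaction, by 5.0 kcal/mol.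

For the pair drawn at the start, as in 82 of 100 pairs of this kind, the reaction with a hydrogen among the atoms whose bonds form or break has the lower zero-point step; this share is counted over all pairs of the kind, and asks only which zero-point step is the lower. In the first reaction one stretch of a bond to hydrogen, a mode above 2,500 cm-1, is there in the reactant and not at the saddle point: that of the bond that breaks; its zero-point energy comes off the barrier; all other modes together take back 3.8 kcal/mol of the 5.0 kcal/mol that the modes above 2,500 cm-1 put between the two zero-point steps.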